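Which bonds change in the step `COC(=O)[C:7]#[N+:5][S-:9].C[C:1](C)=[CH:6]C=O>>COC(=O)[C:7]1=[N:5][S:9][C@H:6](C=O)[C:1]1(C)C`, and how high is its barrier?

Start with the groups on the reacting atoms. C7 carries the ester group and is tied to N5 by a triple bond. N5 bears a formal positive charge and is singly bonded to S9, which bears a formal negative charge and ends the chain. The reacting ends of this three-atom unit are therefore C7 and S9, with N5 between them. In the other reactant, `C[C:1](C)=[CH:6]C=O`, a double bond joins C1 and C6. C1 carries two methyl groups and no hydrogen; C6 carries one hydrogen and the formyl group. The ester group and the formyl group each stand on one of the carbons that take part, and neither group is altered from reactant to product as drawn.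

Now pair the ends. The drawn product pairs them one way: C7-C1 forms, and S9-C6 forms in the same step. The carbon with the two methyl groups thus ends up bonded to the carbon with the ester group, and the sulfur ends up on the carbon with the formyl group. Two bonds form and no bond breaks as drawn. C7-N5, triple in the reactant, is a double bond in the product, and C1-C6 drops to a single bond. The nitrogen-sulfur bond is a single bond on both sides. Both formal charges are gone in `COC(=O)[C:7]1=[N:5][S:9][C@H:6](C=O)[C:1]1(C)C`, which holds a five-membered ring. Going round that ring, one meets C7, N5, S9, C6 and C1. C1 now has four carbon neighbours, and C6, bonded to S9, C1, the formyl group and its hydrogen, is a stereocentre drawn in one configuration. The height of the barrier is the next question.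

No structure was relaxed in a solvent: each number there rests on single points at the gas-phase geometries and is set against the gas phase; energies are electronic, at B3LYP-D3(BJ)/def2-SVP, the barrier counted from the complex of the two partners; 0.5 kcal/mol or less counts as about the same. The calculation finds a barrier of 15.5 kcal/mol in the gas phase for this step. For acetonitrile, the conductor-like model lowers the barrier by 1.3 kcal/mol; SMD lowers it by 0.7 kcal/mol. For toluene, the conductor-like model lowers the barrier by 0.7 kcal/mol; SMD leaves it unchanged to the tenth of a kcal/mol: the second counts as about the same as in the gas phase. In the conductor-like model the barrier comes out 0.6 kcal/mol lower in acetonitrile than in toluene. Charges are IAO charges. The labelled atoms are, as drawn, C7 and N5 of the triple bond, S9 at the end of the chain, and C1 and C6 of the double bond; C7-C1 and S9-C6 form at them, C7-N5 goes from triple to double, and C1-C6 drops to a single bond. Signs aside, the labelled atoms bear about as much charge at the transition state as at the reactant end of the path. In every 100 steps computed alike whose labelled atoms bear about as much charge, signs aside, at the transition state, acetonitrile in the conductor-like model lowers the barrier in 51, raises it in 16 and leaves it about the same in 33: this step belongs to the 51 with the lower barrier; in SMD acetonitrile lowers this step's barrier.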